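`N#C[C:6]1=[C:9](c2ccccc2Cl)[C@H:8]2O[C@@H:3]1[CH:4]=[CH:7]2>>N#C[C:6]#[C:9]c1ccccc1Cl.o1[cH:8][cH:7][cH:4][cH:3]1`

`N#C[C:6]1=[C:9](c2ccc([N+](=O)[O-])cc2)[C@H:8]2O[C@@H:3]1[CH:4]=[CH:7]2>>N#C[C:6]#[C:9]c1ccc([N+](=O)[O-])cc1.o1[cH:8][cH:7][cH:4][cH:3]1`

Each of the two reactions drawn here, read from left to right, is a retro-Diels-Alder loss of an alkyne from a 7-oxanorbornadiene to a furan.

The two structures differ in one group: the aryl ring on C9 is a 2-chlorophenyl ring in the 2-chlorophenyl member and a 4-nitrophenyl ring in the 4-nitrophenyl member. Everything else in the two reactants is the same. Each reactant is a bicycle, a six-membered carbon ring spanned by one oxygen bridge between two bridgehead carbons, with two carbon-carbon double bonds in that ring. The bridgeheads are C3 and C8, and each bears one hydrogen. One double bond joins C4 and C7; the other joins C6 and C9. C6 bears a cyano group, and C9 bears the aryl ring. In both reactions two bonds break, C8-C9 and C3-C6, and no bond forms between atoms that were apart. C7-C4 drops to a single bond. C8-C7 and C4-C3 each rise to a double bond. The bond between C6 and C9, double in the reactant, is triple in the product alkyne. The changed group stands directly on C9, an atom that loses a bond. In the 2-chlorophenyl member the chlorine stands on the ring carbon next to the one bonded to C9; in the 4-nitrophenyl member the nitro group stands on the ring carbon opposite that one. Each reaction gives two molecules: furan, the same in both, whose ring holds C3, C4, C7, C8 and the bridging oxygen, and an alkyne with the cyano group on C6 and the aryl ring on C9.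

One set of geometries, from B3LYP-D3(BJ)/def2-SVP, serves both kinds of energy, and the harmonic frequencies come from there too; a barrier means, for both members, the height above the reactant at its lowest located minimum; which barrier is the lower is said only for gaps over 1.0 kcal/mol; all barriers here come from one level, B3LYP-D3(BJ)/def2-SVP, in the gas phase; a free energy here means 298.15 K and an ideal gas at 1 atm for every molecule.

The 2-chlorophenyl member comes to a barrier of 32.6 kcal/mol in electronic energy, the 4-nitrophenyl member to one of 33.4 kcal/mol; the gap, 0.8 kcal/mol, is too close to call.

In free energy the calculation gives 28.6 kcal/mol for the 2-chlorophenyl member and 29.7 kcal/mol for the 4-nitrophenyl member: the 2-chlorophenyl member has the lower barrier, by 1.1 kcal/mol.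

Between electronic energy and free energy the two barriers move by -4.0 kcal/mol (the 2-chlorophenyl member) and -3.7 kcal/mol (the 4-nitrophenyl member); with its sign, as the 4-nitrophenyl member's barrier less the 2-chlorophenyl member's, the gap reads +0.8 kcal/mol and then +1.1 kcal/mol: a move of 0.3 kcal/mol.

Across 202 counted pairs of 157 reactions in this class, the median size of a barrier's move is 3.7 kcal/mol, that of a gap's move 0.2 kcal/mol; 0.5 kcal/mol or less is the move of eight gaps in ten; where the gap is called in electronic energy, in 95 pairs, the order holds in free energy in 82, turns in none and is too close to call in 13; the count takes in this pair too.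

With a further pair of the class in view, take the gap in electronic energy as the estimate of the gap in free energy, usually to within 0.5 kcal/mol; the barriers themselves move at least twice as far: 3.7 kcal/mol in the median against 0.2 kcal/mol; how true the harmonic treatment is lies outside these numbers.

Here the gap moves by 0.3 kcal/mol, which is within the allowance of 0.5 kcal/mol; too close to call in electronic energy, the pair's order is called in free energy: the 2-chlorophenyl member has the lower barrier.

How often such an estimate holds was counted on some computed cases of the class; for further cases it may hold less often.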